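`C[c:8]1[n:3][n:9][cH:5][n:10][n:7]1.CO[C:1]#[C:4]C`

C8-C4 and C5-C1 are the two bonds to be made in `C[c:8]1[n:3][n:9][cH:5][n:10][n:7]1.CO[C:1]#[C:4]C>>CO[C:1]1=[C:4](C)[C@:8]2(C)[N:3]=[N:9][C@H:5]1[N:10]=[N:7]2`, and the other changes lie inside the ring and the triple bond.

As drawn, from left to right, this step is a Diels-Alder reaction of an azine with an alkyne.

The azine is `C[c:8]1[n:3][n:9][cH:5][n:10][n:7]1`, a six-membered ring of four nitrogens and two carbons: C8 carries a methyl group and C5 carries a hydrogen. C8 is bonded to N3 and N7, C5 is bonded to N9 and N10, and the N3-N9 and N7-N10 bonds complete the ring. The alkyne is `C[C:4]#[C:1]OC`: C1 carries a methoxy group through its oxygen, and C4 carries a methyl group. C4 joins C8 and C1 joins C5, which brings the methoxy end of the alkyne to the ring carbon with the hydrogen. The product is `CO[C:1]1=[C:4](C)[C@:8]2(C)[N:3]=[N:9][C@H:5]1[N:10]=[N:7]2`, a bicyclic molecule with C8 and C5 as bridgeheads. Three two-atom bridges link them: N3-N9 and N7-N10, each drawn as a double bond, and C4-C1, a triple bond in the alkyne and a double bond here. C8-N3, C8-N7, N9-C5 and N10-C5 drop to single bonds. C8 now bears its methyl group, N3, N7 and C4; C5 bears its hydrogen, N9, N10 and C1.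

Both barriers are electronic energies in the gas phase, counted from the separated molecules, on geometries from B3LYP-D3(BJ)/def2-SVP. The barrier of this step: 15.0 kcal/mol at B3LYP-D3(BJ)/def2-SVP; 18.1 kcal/mol at B3LYP-D3(BJ)/def2-TZVP; the move, +3.1 kcal/mol. The moves of 182 steps computed alike in its class have the median +3.0 kcal/mol; eight of ten of those steps lie between +2.5 kcal/mol and +4.0 kcal/mol: this step lies inside that span. On a next step computed alike the B3LYP-D3(BJ)/def2-SVP barrier and the class's median together estimate the barrier that B3LYP-D3(BJ)/def2-TZVP would give, allowance 1.0 kcal/mol: eight of ten or more of the steps counted came within the allowance. If nothing is added, this step's barrier at B3LYP-D3(BJ)/def2-SVP is 3.1 kcal/mol off the one at B3LYP-D3(BJ)/def2-TZVP; the sum with the median is 18.0 kcal/mol, 0.1 kcal/mol the distance left: within the allowance. This step belongs to the 182 steps counted.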